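Student: In `C/[N+:5]([CH2-:8])=[CH:3]/C#N.CO[CH:2]=[CH2:4]>>CO[C@H:2]1[C@H:3](C#N)[N:5](C)[CH2:8][CH2:4]1`, which bonds have to change, and how far along its path does the saddle point of this step lie?

Tutor: Start with the bonds. Two have to be made: C3-C2 forms and C8-C4 forms. C2-C4, the double bond of the alkene partner, drops to a single bond, and so does the double bond C3-N5 of the other partner. No bond between two atoms is lost outright in this step, so every heavy atom of both partners stays in the one product.

Now take the partners atom by atom. The left-hand partner is `[CH2-:8]/[N+:5](C)=[CH:3]\C#N`, and three of its atoms react or stand in the middle of the reaction: C3, N5 and C8. C8 is a methylene end with a formal negative charge, bonded to N5. N5 has a formal positive charge, carries a methyl group, and is drawn with a double bond to C3. C3 bears one hydrogen and the cyano group. The right-hand partner is `[CH2:4]=[CH:2]OC`, methyl vinyl ether. C2 bears one hydrogen and the methoxy group, attached through its oxygen, and C4 is the bare methylene end of the alkene. The step drawn here, read from left to right, is a 1,3-dipolar cycloaddition of an azomethine ylide to an alkene.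

Next, follow the atoms round the new ring. C3 is the substituted end of the chain of three atoms, and C2 is the substituted end of the alkene, so the new bond C3-C2 joins the carbon with the cyano group to the carbon with the methoxy group. The new bond C8-C4 joins the two methylene ends. The product is `CO[C@@H:2]1[CH2:4][CH2:8][N:5](C)[C@H:3]1C#N`, a pyrrolidine whose ring has five atoms: C2, C3, N5, C8 and C4. In that ring the methoxy group on C2 and the cyano group on C3 sit on neighbouring carbons, and C3 is also bonded to N5. N5 still carries its methyl group and now has no formal charge, as C8 has none. C8 and C4 are adjacent ring methylene groups, each with two hydrogens. C2 and C3 are both stereocentres as drawn, and the product is a neutral molecule.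

How far a bond has come means the share that it has made of its change in Wiberg bond order between the path's two ends; energies are electronic, at B3LYP-D3(BJ)/def2-SVP, in the gas phase, counted from the complex of the two partners. The step has a barrier of 6.5 kcal/mol and a reaction energy of -43.6 kcal/mol. At the saddle point C3-C2 measures 2.60 Å (bond order 0.22) and C8-C4 measures 2.22 Å (bond order 0.36). On the mean the two forming bonds have come 29% of their way at the saddle point; the 258 steps of its class computed alike show a median of 27%, eight of ten between 20% and 30%: this step lies at the upper edge of that span, within a point of its end. Halved at the median of their reaction energies, -43.0 kcal/mol, these steps show a median of 26% at the saddle points of the more downhill half and of 27% in the other half: within a point of each other: in this class the two halves do not part; this step is of the more downhill half. Three classes computed alike, in the order of their median reaction energies, each with that median and with the median of how far the bonds have come at its saddle points: this step's class, 258 steps: -43.0 kcal/mol, 27%; a Wolff rearrangement, 90 steps: -23.2 kcal/mol, 40%; a cheletropic loss of sulfur dioxide from a 3-sulfolene to a diene, 408 steps: +1.1 kcal/mol, 54%. In this step's class the bonds have come within 7 points of the class's median in eight of ten or more of the steps: so much to allow for on a next step of the class. For steps of this kind the more reliable ωB97M-V/def2-TZVP puts the reaction energy about 9 kcal/mol lower than B3LYP-D3(BJ)/def2-SVP does, which would make it about -53 kcal/mol for this step. At ωB97M-V/def2-TZVP the median reaction energy for this step's class would be about -52 kcal/mol in place of -43.0 kcal/mol. At ωB97M-V/def2-TZVP the median reaction energy for the Wolff rearrangement would be about -33 kcal/mol in place of -23.2 kcal/mol. At ωB97M-V/def2-TZVP the median reaction energy for the cheletropic loss of sulfur dioxide from a 3-sulfolene to a diene would be about +14 kcal/mol in place of +1.1 kcal/mol.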